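The bonds that have to be made, and those that have to give up bond order, are named by the atom labels in `O=[N+]([O-])c1cccc([C:4]#[N+:1][O-:2])c1.COC(=O)[C:8]#[C:6]C(F)(F)F>>COC(=O)[c:8]1[o:2][n:1][c:4](-c2cccc([N+](=O)[O-])c2)[c:6]1C(F)(F)F`. As drawn, from left to right, this step is a 1,3-dipolar cycloaddition of a nitrile oxide to an alkyne. Two bonds form, C4-C6 and O2-C8, and none breaks as drawn. The nitrile oxide `O=[N+]([O-])c1cccc([C:4]#[N+:1][O-:2])c1` carries three reacting atoms in a row: C4 is joined to N1 by a triple bond, and N1 is joined to O2 by a single bond. N1 bears a formal positive charge and O2 a formal negative charge. C4 has one further substituent, a phenyl ring with a nitro group in the meta position relative to C4, and no atom of that nitro group takes part in the bond changes. The alkyne `COC(=O)[C:8]#[C:6]C(F)(F)F` offers the triple bond C6-C8, and its two carbons are substituted differently. C8 bears a methyl ester group, joined through its carbonyl carbon, and C6 bears a trifluoromethyl group; neither carbon carries a hydrogen. The new bonds pair the ends of the two molecules in one specific way: C4 bonds to the carbon with the trifluoromethyl group, and O2 bonds to the carbon with the ester group. At the saddle point the reacting atoms form a ring of five atoms. The product `COC(=O)[c:8]1[o:2][n:1][c:4](-c2cccc([N+](=O)[O-])c2)[c:6]1C(F)(F)F` contains a new five-membered ring, drawn with alternating bonds, in which O2 and N1 remain bonded to each other and the formal charges on N1 and O2 are gone. In this ring C4-N1 drops to a double bond and C6-C8 drops to a double bond. Geometries from B3LYP-D3(BJ)/def2-SVP; on them electronic energies in the gas phase, barriers from the separated molecules. The barrier of this step: 13.4 kcal/mol at B3LYP/def2-SVP; 5.5 kcal/mol at B3LYP-D3(BJ)/def2-SVP; the move, -7.9 kcal/mol. Eight of ten of the 111 steps of its class computed alike show a move between -8.5 kcal/mol and -5.2 kcal/mol, with a median of -6.8 kcal/mol: this step lies inside that span. Add the class's median to a barrier at B3LYP/def2-SVP: in eight of ten or more of these steps the sum lay within 1.7 kcal/mol of the barrier at B3LYP-D3(BJ)/def2-SVP; on a next step of the class allow for as much. For this step too the sum came within the allowance: 6.6 kcal/mol, 1.1 kcal/mol from its barrier at B3LYP-D3(BJ)/def2-SVP; with nothing added the two barriers lie 7.9 kcal/mol apart; this step is itself among the 111 steps counted.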